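At the reactant end of the path stands the nitrile ylide `C[C:3]([CH3:5])=[C:8](C)[CH-:4][N+:6]#[C:2]C#N`, and the step as drawn leads to `C[C:3](=[CH2:5])/[C:8](C)=[CH:4]\[N:6]=[CH:2]\C#N`. As drawn, from left to right, this step is a [1,6] shift of hydrogen from a methyl group, cis to the dipole on the far carbon of the vinyl group, to the nitrile carbon of a C-vinyl nitrile ylide, giving a 2-azatriene. In the ylide, C3 carries two methyl groups, and the carbon of one of them, C5, holds H5. C3 is doubly bonded to C8, which carries a further methyl group and is joined to C4. C4 bears the formal negative charge and one hydrogen of its own. Its neighbour N6 bears the formal positive charge and is triply bonded to C2, and C2 carries the cyano group. The chain of heavy atoms between the two ends of the shift thus runs C5, C3, C8, C4, N6, C2. In the drawn product C2 holds the former H5, C5 is a methylene end on C3, and the two formal charges are gone. Two bonds are drawn as forming or breaking: H5-C5 breaks and H5-C2 forms. Along the chain, C5-C3 rises to a double bond, C8-C4 rises to a double bond, C3-C8 drops to a single bond, and N6-C2 drops to a double bond. The cyano group and the methyl group on C8 stand unchanged in both drawings.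

The path can now be followed through these atoms. The level is B3LYP-D3(BJ)/def2-SVP in the gas phase, the energies are given in electronic energy and a barrier is counted from the minimum at the reactant end of the path, unless something else is named. The bond orders are of Wiberg's kind, in the IAO basis. The atoms to look at are H5, C5 and C2: the point at 2% of the stretch of the path in which the bonds change has an electronic energy at B3LYP-D3(BJ)/def2-SVP in the gas phase of 5.3 kcal/mol above the minimum at the reactant end of the path, with 2.06 Å for H5-C2 (bond order 0.05), 1.12 Å for H5-C5 (0.89). The path has a single stage. Where does the transition state lie? 52% of the stretch of the path in which the bonds change lies before the transition state. How far have the bond changes come at that point? Judged by how far the bond changes have come at the transition state, 42% on average (under 40% early, over 60% late), the transition state is central; the per cent of the stretch says where it lies on the way, which is another measure. How high is the barrier? The calculation gives a barrier that comes to 11.3 kcal/mol in electronic energy above the minimum at the reactant end of the path at B3LYP-D3(BJ)/def2-SVP in the gas phase. Beside it stands a barrier that comes to 15.0 kcal/mol in electronic energy above the minimum at the reactant end of the path at ωB97M-V/def2-TZVP//B3LYP-D3(BJ)/def2-SVP in the gas phase.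

H5-C2 and H5-C5 are again the bonds to look at: the point at 97% of the stretch of the path in which the bonds change has an electronic energy at B3LYP-D3(BJ)/def2-SVP in the gas phase of 4.0 kcal/mol below the minimum at the reactant end of the path, with 1.10 Å for H5-C2 (bond order 0.85), 1.97 Å for H5-C5 (0.05). At 97% of that stretch the path is not yet at its end: the energy there lies 12.0 kcal/mol above the minimum at the product end of the path. The step comes with a reaction energy that comes to -16.0 kcal/mol in electronic energy between the minima at the two ends of the path at B3LYP-D3(BJ)/def2-SVP in the gas phase.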